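Ring where the bonds change: at the saddle point the reacting atoms form a ring of four atoms. Start from the reactant `O[c:8]1[n:2][cH:3][cH:7][nH:5]1`, a five-membered ring holding C8, N2, C3, C7 and N5, with a hydroxy group on C8 and a hydrogen on N5. The product is `[H]/[N:5]=[CH:7]/[C@H:3]1[N:2]=[C:8]1O`. Full labelled step for reference: `O[c:8]1[n:2][cH:3][cH:7][nH:5]1>>[H]/[N:5]=[CH:7]/[C@H:3]1[N:2]=[C:8]1O`.

Reading the drawings. C8-C3 forms, and that closes a three-membered ring of C3, N2 and C8. C8-N5 breaks, which opens the old five-membered ring. C3-C7 drops to a single bond, so C7 now hangs outside the small ring as a side chain on C3. C7-N5 rises to a double bond, and N5 keeps its hydrogen. The hydroxy group stays on C8 throughout. C3 carries four different neighbours in the product and is drawn as a stereocentre.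

Setup note to self: the saddle point and the minima on both sides of it were optimised once, at the geometry's own level. The other two levels are single points on those same structures. Every barrier below is a difference between structures, each evaluated at the named level.

Questions to carry into the numbers. How high is the climb to this four-atom ring? What does each of the other two levels give for it? How many kilocalories does the value move when the level is swapped? What about the energy between the two end minima?

Convention for everything below: the level is B3LYP-D3(BJ)/def2-SVP in the gas phase and the energies are given in electronic energy, unless something else is named; a barrier is counted from the minimum at the reactant end of the path.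

Barriers, all three side by side: with the saddle point and the minima on both sides kept as optimised at B3LYP-D3(BJ)/def2-SVP, the barrier in electronic energy above the minimum at the reactant end of the path in the gas phase comes to 104.6 kcal/mol at M06-2X/def2-TZVP, 103.6 kcal/mol at ωB97M-V/def2-TZVP and 104.8 kcal/mol at B3LYP-D3(BJ)/def2-SVP.

Reaction energies next, same order of levels. The calculation gives a reaction energy of 60.5 kcal/mol in electronic energy between the minima at the two ends of the path at B3LYP-D3(BJ)/def2-SVP in the gas phase. The first single point gives a reaction energy of 57.8 kcal/mol in electronic energy between the minima at the two ends of the path at M06-2X/def2-TZVP//B3LYP-D3(BJ)/def2-SVP in the gas phase. The second single point gives a reaction energy of 57.8 kcal/mol in electronic energy between the minima at the two ends of the path at ωB97M-V/def2-TZVP//B3LYP-D3(BJ)/def2-SVP in the gas phase.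

Now the shifts of the barrier against the geometry's own level. For the first swap, going from B3LYP-D3(BJ)/def2-SVP to M06-2X/def2-TZVP//B3LYP-D3(BJ)/def2-SVP, in electronic energy in the gas phase, moves the barrier, counted from the minimum at the reactant end of the path, by 0.1 kcal/mol, which counts as about the same. For the second swap, going from B3LYP-D3(BJ)/def2-SVP to ωB97M-V/def2-TZVP//B3LYP-D3(BJ)/def2-SVP, in electronic energy in the gas phase, lowers the barrier, counted from the minimum at the reactant end of the path, by 1.2 kcal/mol.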